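`C[Si](C)(C)O[C:6]1=[CH:9][C@@H:5](C)[S:4](=O)(=O)[CH2:7]1`

The single change sits on C6: one member carries a trimethylsiloxy group there, the other a 2-pyridyl group. The two starting rings are `C[Si](C)(C)O[C:6]1=[CH:9][C@@H:5](C)[S:4](=O)(=O)[CH2:7]1` and `C[C@@H:5]1[CH:9]=[C:6](c2ccccn2)[CH2:7][S:4]1(=O)=O`. Both have a methyl group on C5, two oxygens on S4, a double bond between C6 and C9, and a methylene unit at C7.

What happens to such a ring? The drawn reaction of the trimethylsiloxy member runs `C[Si](C)(C)O[C:6]1=[CH:9][C@@H:5](C)[S:4](=O)(=O)[CH2:7]1>>C[Si](C)(C)O[C:6](/[CH:9]=[CH:5]/C)=[CH2:7].O=[S:4]=O`. C5-S4 breaks and C7-S4 breaks, and sulfur dioxide leaves. C6-C7 rises to a double bond, C5-C9 rises to a double bond, and C9-C6 drops to a single bond. An open diene remains, with the group still on C6, and the 2-pyridyl member is drawn with the same bond changes.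

Where does the group stand relative to these changes? C6 neither gains nor loses a neighbour. Counting along the ring, C7 is bonded directly to C6, and C5 lies beyond C9. Two matters are open now. What does the exchange of groups do to the barrier? And how long are the two breaking bonds at each transition state?

Start with the barrier. Here the level is ωB97M-V/def2-TZVP//B3LYP-D3(BJ)/def2-SVP in the gas phase, energies are told in electronic energy and a barrier is measured from the reactant at its lowest located minimum, save where something else is named. In the calculation, from the trimethylsiloxy member to the 2-pyridyl member the barrier in electronic energy above the reactant at its lowest located minimum at ωB97M-V/def2-TZVP//B3LYP-D3(BJ)/def2-SVP in the gas phase goes up by 4.2 kcal/mol, from 29.4 kcal/mol to 33.6 kcal/mol.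

Now the transition states, bond by bond. C7 is the carbon beside the group, and the bond to ask about next is C7-S4. C7-S4 at the transition state of the 2-pyridyl member, 2.12 Å, is longer than that bond at the transition state of the trimethylsiloxy member, 2.05 Å. What of the bond at the carbon bearing the methyl group? C5-S4 at the transition state of the 2-pyridyl member, 2.50 Å, is longer than that bond at the transition state of the trimethylsiloxy member, 2.43 Å.

How far have the two breaking bonds come? Bond orders are Wiberg bond orders in the IAO basis, at B3LYP-D3(BJ)/def2-SVP. Counted in these orders, the mean share of their change in bond order that the two breaking bonds have made at the transition state of the trimethylsiloxy member, 47%, is smaller than that at the transition state of the 2-pyridyl member, 53%. Which bond is further along inside each structure? At the transition state of the trimethylsiloxy member, C7-S4 is less advanced than C5-S4, and at the transition state of the 2-pyridyl member, C5-S4 is further along than C7-S4.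

How evenly do the two bonds change, and where on the path does the saddle point stand? The synchronicity at the transition state of the trimethylsiloxy member, 0.72, and that at the transition state of the 2-pyridyl member, 0.77, are about the same, and the transition state is central in both members.

Where does each step end, with the open diene and sulfur dioxide apart? The reaction energy in electronic energy between the separate, relaxed molecules of the two sides at ωB97M-V/def2-TZVP//B3LYP-D3(BJ)/def2-SVP in the gas phase for the 2-pyridyl member, 20.8 kcal/mol, is higher than that for the trimethylsiloxy member, 16.6 kcal/mol.

How do the two barriers stand with the method that produced the geometries? The barrier in electronic energy above the reactant at its lowest located minimum at B3LYP-D3(BJ)/def2-SVP in the gas phase for the trimethylsiloxy member, 15.1 kcal/mol, is lower than that for the 2-pyridyl member, 19.8 kcal/mol.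

Does the barrier go along with the C5-S4 distance at the transition state in this pair?

In this pair the lower barrier in electronic energy above the reactant at its lowest located minimum at ωB97M-V/def2-TZVP//B3LYP-D3(BJ)/def2-SVP in the gas phase goes with the shorter C5-S4 distance at the transition state.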